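`c1ccc(/[CH:8]=[CH:7]\[CH2:9][SiH3:5])cc1>>c1ccc([C@H:8]([SiH3:5])[CH:7]=[CH2:9])cc1`

`CC(=O)c1ccc(/[CH:8]=[CH:7]\[CH2:9][SiH3:5])cc1>>CC(=O)c1ccc([C@H:8]([CH:7]=[CH2:9])[SiH3:5])cc1`

Read from left to right, both reactions drawn here are of one class: each is a 1,3-silyl shift of an allylsilane.

One change separates the two structures: the 4-acetylphenyl member has an acetyl group on its benzene ring, where the phenyl member has a hydrogen. Note for later: the rest of the drawing is identical, labels included, except that the products are drawn with opposite configurations at C8; that choice is arbitrary, as each reaction gives both enantiomers. Each reactant is an allylsilane, built on a three-carbon chain of C8, C7 and C9. C8 and C7 share the double bond, C8 carries the ring, and C9 is the methylene carbon holding the silyl group through its silicon, Si5. In both reactions the Si5-C9 bond breaks and the Si5-C8 bond forms, so silicon moves from one end of the chain to the other. C7-C8 drops to a single bond, and C9-C7 rises to a double bond. Now the position of the acetyl group. C8 is bonded directly to one ring carbon, and the acetyl group stands on the ring carbon para to it. That puts the acetyl group on no atom that gains or loses a bond, and on no atom next to one. Each product has a terminal vinyl group made of C7 and C9, and its C8 carries hydrogen, the silyl group, the ring and C7.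

All barriers here are electronic energies from one level, B3LYP-D3(BJ)/def2-SVP; gaps of 1.0 kcal/mol or less are left uncalled; both media use one set of geometries, optimised in the gas phase; for either member a barrier is the height above the reactant at its lowest located minimum.

In the gas phase, the phenyl member has a barrier of 48.6 kcal/mol and the 4-acetylphenyl member one of 47.5 kcal/mol; the 4-acetylphenyl member's is the lower by 1.1 kcal/mol.

For the phenyl member the barrier in a conductor-like polarizable continuum model of toluene is 48.1 kcal/mol, for the 4-acetylphenyl member it is 46.8 kcal/mol; the 4-acetylphenyl member's is the lower by 1.3 kcal/mol.

The barriers move by -0.5 kcal/mol for the phenyl member and by -0.7 kcal/mol for the 4-acetylphenyl member between the gas phase and the conductor-like model of toluene; the gap between the two, counted as the 4-acetylphenyl member's barrier less the phenyl member's, changes from -1.1 kcal/mol to -1.3 kcal/mol, by 0.2 kcal/mol.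

Over 257 counted pairs, made of 198 reactions of this class, a single barrier moves by a median of 0.6 kcal/mol, the gap of a pair by a median of 0.2 kcal/mol, signs left aside; eight of ten gaps stay within 0.5 kcal/mol; the order that is called in the gas phase, in 166 pairs, stands in the conductor-like model of toluene in 162, is turned round in none and is too close to call in 4; this pair is one of those counted.

Where a further pair of the class comes in, the gap in the conductor-like model of toluene is estimated as the gap in the gas phase, plus or minus 0.5 kcal/mol in eight cases of ten; against a gap's 0.2 kcal/mol, a barrier's own median move is 0.6 kcal/mol: twice as much or more; none of these numbers says how accurate the continuum model is.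

This pair's gap moves by 0.2 kcal/mol, within the allowance of 0.5 kcal/mol; and the order stands: the lower barrier is the 4-acetylphenyl member's in the gas phase and in the conductor-like model of toluene.

How often such an estimate holds was counted on some computed cases of the class; for further cases it may hold less often.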